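`O=[c:2]1[o:3][n:8][c:7](-[c:6]2ccc(-c3ccc(Br)cc3)nc2)[o:5]1`

C7 carries a pyridine ring through its carbon C6, and C2 carries a carbonyl oxygen, in the reaction as drawn: `O=[c:2]1[o:3][n:8][c:7](-[c:6]2ccc(-c3ccc(Br)cc3)nc2)[o:5]1>>O=[C:2]=[O:3].Brc1ccc(-c2cc[c:6]([N:8]=[C:7]=[O:5])cn2)cc1`. The starting molecule is built on a five-membered ring of two carbons, two oxygens and one nitrogen. Going round that ring, C2 is bonded to O3 and O5, O3 to N8, N8 to C7, and C7 back to O5. N8 bears no group of its own, and its neighbours are O3 and C7. On the pyridine, one ring carbon stands between C6 and the pyridine nitrogen. The position para to C6 carries a bromophenyl group, with its bromine para to the link between the two aromatic rings. In the reaction the pyridine ring moves from carbon to nitrogen: C6-C7 breaks and C6-N8 forms. The ring oxygen O3 parts from the nitrogen as N8-O3 breaks, and the other ring oxygen parts from the carbonyl carbon as C2-O5 breaks. C2 leaves with O3 and its carbonyl oxygen as carbon dioxide, the smaller product, and O3-C2 rises to a double bond. What is new in the larger product is a nitrogen on the pyridine at C6: N8 now bears C6 and stays doubly bonded to C7, and C7-O5 rises to a double bond.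

We have computed 50 reactions of this reaction's class ourselves and counted them into a card (a summary in numbers, counted over reactions of one class); as drawn, each of them is a loss of carbon dioxide from a dioxazolone to an isocyanate (the Lossen type); they all start from a 1,4,2-dioxazol-5-one whose position 3 bears a pyridin-3-yl ring with a group at its own position 6. Measured from the minimum at the reactant end of the path, every barrier here is an electronic energy at ωB97M-V/def2-TZVP//B3LYP-D3(BJ)/def2-SVP in the gas phase. The card's barriers: median 44.5 kcal/mol; eight in ten from 44.1 kcal/mol to 45.0 kcal/mol. For a member left out, the estimate by the others' median lies 0.3 kcal/mol from its calculated barrier on the mean; it comes within two kcal/mol for 100% of the members. This reaction's own estimate, made without it, is 44.5 kcal/mol. Calculated, this reaction's barrier is 45.1 kcal/mol. That lies at the upper edge of the span of the card's middle eight tenths, within 0.1 kcal/mol of that end. Estimate and calculation lie 0.6 kcal/mol apart, the estimate too low; on the mean the card errs by 0.3 kcal/mol, so this miss is the larger. At the saddle point, for C6-N8 eight of ten of the card's reactions have 2.13 Å to 2.16 Å, the card estimates 2.15 Å, and the calculation gives 2.15 Å; for C6-C7 eight of ten of the card's reactions have 1.52 Å to 1.53 Å, the card estimates 1.52 Å, and the calculation gives 1.52 Å; for N8-O3 eight of ten of the card's reactions have 1.91 Å to 1.95 Å, the card estimates 1.93 Å, and the calculation gives 1.93 Å; for C2-O5 eight of ten of the card's reactions have 2.06 Å to 2.20 Å, the card estimates 2.14 Å, and the calculation gives 2.11 Å.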